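Take the bonds that have to be made and broken in `CC(C)(C)[C:8](/[CH:4]=[C:5](/C)[O:6][CH:9]=O)=[O:3]>>CC(C)(C)/[C:8](=[CH:4]/[C:5](C)=[O:6])[O:3][CH:9]=O`: O3-C9 is the one to make, O6-C9 the one to break. The step drawn here, read from left to right, is a 1,5-shift of an acyl group between the two oxygens of an enol ester of a 1,3-dicarbonyl compound.

What do you have on the left? Read the chain from its tert-butyl end. C8 bears the tert-butyl group and is doubly bonded to O3, so this end of the molecule is a ketone. C8 is singly bonded to C4, and C4 carries one hydrogen. C4 is doubly bonded to C5, and C5 bears a methyl group and O6. O6 has a second single bond, to C9. And what is C9? It is the carbon of a formyl group, with one hydrogen, one doubly bonded oxygen that carries no label, and O6 as its third neighbour. How are the two labelled oxygens linked? Through three carbons: C8, C4 and C5.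

Which other bonds change, beyond the two you started from? There are four, and each one changes its order. What is new on the right? O3 now holds the formyl group through O3-C9, the new bond, and O3-C8 drops to a single bond. You therefore have an enol ester oxygen on C8, the carbon that still bears the tert-butyl group. At the other end, O6-C9 is lost and C5-O6 rises to a double bond, so C5 and its methyl group form a ketone. Between these two ends, C8-C4 rises to a double bond and C4-C5 drops to a single bond. C4 keeps its one hydrogen, and C9 keeps its hydrogen and its doubly bonded oxygen.

B3LYP-D3(BJ)/def2-SVP for energies, geometries and harmonic frequencies alike, an ideal gas at 298.15 K and 1 atm; in this class one molecule passes through the saddle point, and barriers count from the reactant at its lowest located minimum. Added here are the changes in zero-point energy and thermal enthalpy and the entropy term, which is minus the temperature times the change in entropy. A correction of +0.8 kcal/mol leads from 10.4 kcal/mol in electronic energy to 11.2 kcal/mol in free energy. By itself the entropy term is +1.5 kcal/mol: on one molecule's way to the saddle point, translation and nearly all rotation stay as they were. Over 213 counted reactions of the class: a median of +0.7 kcal/mol, -0.2 kcal/mol to +1.6 kcal/mol for four in five; here it lies inside that range. Adding 0.7 kcal/mol to the electronic barrier of each of these reactions gave the one in free energy to within 0.9 kcal/mol in at least four cases in five: the margin to keep. 10.4 kcal/mol plus 0.7 kcal/mol makes 11.1 kcal/mol; computed: 11.2 kcal/mol; the gap, 0.1 kcal/mol, lies inside the margin.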